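`COC[C:7](C1OCCO1)=[O+:5][BH3-:3]`

Start with the carbon that matters. C7 carries a methoxymethyl group and a dioxolane ring, and its third partner is O5, drawn with a double bond and a positive charge on the oxygen. O5 in turn is tied to B3, which carries three hydrogens, H3 among them, and a negative charge. Here is the step as drawn: `COC[C:7](C1OCCO1)=[O+:5][BH3-:3]>>COC[C@H:7](C1OCCO1)[O:5][BH2:3]`. Reading from left to right, H3-C7 forms, B3-H3 breaks, and C7-O5 drops to a single bond. C7 ends up as a stereocentre with four different groups, and the boron stays on O5 with two hydrogens left.

As drawn, from left to right, this step is a hydride shift from boron to carbon in the Lewis adduct of a borane and a carbonyl compound.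

The forecaster reasoned that boron on O5 leaves C7 strongly electrophilic. It expected the oxygens in both substituents to make C7 more electrophilic still through induction. The forecaster concluded that the barrier should be modest, because the adduct starts out activated. For the far end of the step, the forecaster expected a strongly negative reaction energy. A charge-separated adduct should collapse into a neutral product, with a new carbon-hydrogen bond and a stronger boron-oxygen bond.

So how high is the climb from the adduct? Energies are given in electronic energy at ωB97M-V/def2-TZVP//B3LYP-D3(BJ)/def2-SVP in the gas phase and a barrier is counted from the reactant at its lowest located minimum, unless something else is named. The calculation arrives at a 13.6 kcal/mol barrier above the reactant at its lowest located minimum, in electronic energy at ωB97M-V/def2-TZVP//B3LYP-D3(BJ)/def2-SVP in the gas phase. The blind forecast of 9.0 kcal/mol for the barrier in electronic energy above the reactant at its lowest located minimum at ωB97M-V/def2-TZVP//B3LYP-D3(BJ)/def2-SVP in the gas phase lies 4.6 kcal/mol under the calculated value.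

A second starting point is the minimum that sits at the reactant end of the path itself. That start gives an 11.5 kcal/mol barrier above the minimum at the reactant end of the path, in electronic energy at ωB97M-V/def2-TZVP//B3LYP-D3(BJ)/def2-SVP in the gas phase.

Next comes the method. What do other methods say on the same structures? On the geometries optimised at B3LYP-D3(BJ)/def2-SVP, the saddle point's and those of the minima on both sides, the barrier in electronic energy above the reactant at its lowest located minimum in the gas phase comes to 15.3 kcal/mol at B3LYP-D3(BJ)/def2-SVP, 15.2 kcal/mol at B3LYP/6-31G(d), 13.8 kcal/mol at M06-2X/def2-TZVP, 15.1 kcal/mol at ωB97X-D/def2-SVP and 13.6 kcal/mol at ωB97M-V/def2-TZVP. Now take them one at a time against the method that produced the geometries. For the first comparison, with B3LYP-D3(BJ)/def2-SVP as the reference, B3LYP/6-31G(d)//B3LYP-D3(BJ)/def2-SVP moves the barrier, counted from the reactant at its lowest located minimum, by no more than 0.1 kcal/mol, in electronic energy in the gas phase: the two values count as about the same. The second runs like this: with B3LYP-D3(BJ)/def2-SVP as the reference, ωB97X-D/def2-SVP//B3LYP-D3(BJ)/def2-SVP moves the barrier, counted from the reactant at its lowest located minimum, by no more than 0.2 kcal/mol, in electronic energy in the gas phase: the two values count as about the same. Then there is the third: with B3LYP-D3(BJ)/def2-SVP as the reference, M06-2X/def2-TZVP//B3LYP-D3(BJ)/def2-SVP gives a barrier, counted from the reactant at its lowest located minimum, that is 1.5 kcal/mol lower, in electronic energy in the gas phase.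

Last come the solvent models, all taken with one method. The first solvent has two models on hand. With the first of them, at B3LYP-D3(BJ)/def2-SVP, in electronic energy, a conductor-like polarizable continuum model of acetonitrile in place of the gas phase raises the barrier, counted from the reactant at its lowest located minimum, by 1.7 kcal/mol. Alongside it, at B3LYP-D3(BJ)/def2-SVP, in electronic energy, the SMD (solvation model based on density) continuum model of acetonitrile in place of the gas phase raises the barrier, counted from the reactant at its lowest located minimum, by 2.1 kcal/mol. The second solvent also comes with two models. Here at B3LYP-D3(BJ)/def2-SVP, in electronic energy, a conductor-like polarizable continuum model of toluene in place of the gas phase moves the barrier, counted from the reactant at its lowest located minimum, by 1.0 kcal/mol: the two values count as about the same. With its other model, at B3LYP-D3(BJ)/def2-SVP, in electronic energy, the SMD (solvation model based on density) continuum model of toluene in place of the gas phase moves the barrier, counted from the reactant at its lowest located minimum, by 0.9 kcal/mol: the two values count as about the same.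

That leaves the question of where the step leads. The step ends at a -41.3 kcal/mol reaction energy between the reactant and the product, each at its lowest located minimum, in electronic energy at ωB97M-V/def2-TZVP//B3LYP-D3(BJ)/def2-SVP in the gas phase. The blind forecast of -42.0 kcal/mol for the reaction energy in electronic energy between the reactant and the product, each at its lowest located minimum at ωB97M-V/def2-TZVP//B3LYP-D3(BJ)/def2-SVP in the gas phase lies 0.7 kcal/mol under the calculated value and counts as a hit. The path closes with a -41.1 kcal/mol reaction energy between the minima at the two ends of the path, in electronic energy at ωB97M-V/def2-TZVP//B3LYP-D3(BJ)/def2-SVP in the gas phase. The same path also shows a -40.6 kcal/mol reaction energy between the minima at the two ends of the path, in electronic energy at B3LYP-D3(BJ)/def2-SVP in the gas phase.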